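`FC(F)(F)C[C:7]1([Cl:6])[N:8]=[N:4]1>>FC(F)(F)C[C:7][Cl:6].[N:8]#[N:4]`

`FC(F)(F)OC[C:7]1([Cl:6])[N:8]=[N:4]1>>FC(F)(F)OC[C:7][Cl:6].[N:8]#[N:4]`

The two reactions shown share their class: either one, taken from left to right as drawn, is a loss of dinitrogen from a diazirine to a carbene.

The trifluoromethyl member and the trifluoromethoxy member share one reacting core. On the left-hand side of each stands a single molecule with a three-membered ring of one carbon atom and two nitrogen atoms, the nitrogen atoms doubly bonded to each other. The ring carbon C7 bears the chlorine atom Cl6 and a methylene carbon, and the ring nitrogens are N8 and N4. On the right-hand side of each stand two molecules: the carbene, in which C7 keeps Cl6 and the methylene carbon and has no bond to nitrogen, and dinitrogen, made up of N8 and N4. C7-N8 and C7-N4 break, and the ring is gone with them. N8-N4, drawn double on the left-hand side, is drawn triple on the right-hand side. The one group that is changed is the substituent on the methylene carbon: a trifluoromethyl group in the trifluoromethyl member, a trifluoromethoxy group in the trifluoromethoxy member. On both sides of both reactions that group stands further off from the atoms whose bonds change, with the methylene carbon between it and C7.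

The level B3LYP-D3(BJ)/def2-SVP and electronic energy are common to the four reaction energies; right-hand side less left-hand side, taken between the separate, relaxed molecules of the two sides: that is either member's reaction energy; the structures of reactants and products were optimised once, in the gas phase, and both media use them; lower means more negative or less positive, and a lower member is named only where the two differ by more than 1.0 kcal/mol.

The reaction energies in the gas phase are 15.6 kcal/mol (the trifluoromethyl member) and 11.7 kcal/mol (the trifluoromethoxy member); the two differ by 3.9 kcal/mol, with the trifluoromethoxy member the lower.

In a conductor-like polarizable continuum model of acetonitrile the trifluoromethyl member shows a reaction energy of 14.1 kcal/mol, the trifluoromethoxy member one of 9.7 kcal/mol, so that the trifluoromethoxy member lies 4.4 kcal/mol lower.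

Run the trifluoromethoxy member's reaction forwards and the trifluoromethyl member's backwards, on paper: the energy of that exchange is the trifluoromethoxy member's reaction energy less the trifluoromethyl member's.

The step from the gas phase to the conductor-like model of acetonitrile changes the reaction energy of the trifluoromethyl member by -1.5 kcal/mol and that of the trifluoromethoxy member by -2.0 kcal/mol; with its sign, the difference is -3.9 kcal/mol before and -4.4 kcal/mol after the change, 0.5 kcal/mol apart.

The count for this class covers 75 pairs built from 57 reactions: one reaction energy shifts by 1.6 kcal/mol and a pair's difference by 0.3 kcal/mol (median sizes); in eight pairs out of ten the difference changes by 0.5 kcal/mol at most; a lower member can be named in the gas phase in 55 pairs: in the conductor-like model of acetonitrile the same member is lower in 53, the other in none, and the call is too close in 2; that count includes this pair.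

If a further pair from the class is to be judged, carry the difference in the gas phase over unchanged; eight times out of ten the difference in the conductor-like model of acetonitrile lies within 0.5 kcal/mol of that; in 53 of the 55 ranked pairs the lower member stays the same; one reaction energy alone shifts by 1.6 kcal/mol in the median, at least double the 0.3 kcal/mol of a difference; what is measured is the change of medium, not the error of the continuum model.

This pair: a change of 0.5 kcal/mol in the difference, within the 0.5 kcal/mol that covers eight pairs in ten; and the trifluoromethoxy member keeps the lower reaction energy from the gas phase to the conductor-like model of acetonitrile.

How often such an estimate holds was counted on some computed cases of the class; for further cases it may hold less often.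

With the geometries unchanged, a better level, ωB97M-V/def2-TZVP, gives gas-phase reaction energies of +9.2 kcal/mol for the trifluoromethyl member and +5.5 kcal/mol for the trifluoromethoxy member.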